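Question: for the step `C[C@@:6]1(c2c(F)c(F)c(F)c(F)c2F)[CH:5]=[CH:2][O:3]1>>C/[C:6](c1c(F)c(F)c(F)c(F)c1F)=[CH:5]/[CH:2]=[O:3]`, at what point of its path does the saddle point lie, and where does that place this step among the steps of its class?

The bond that has to be broken is O3-C6, the single bond between the ring oxygen O3 and the ring carbon C6, which bears no hydrogen. No pair of atoms becomes newly joined in this step, and the three remaining changes lie on bonds already present in the reactant. O3-C2 rises to a double bond and becomes the carbonyl group of the product. C5-C6 rises to a double bond. C2-C5 drops to a single bond.

As drawn, from left to right, this step is a four-electron ring opening of a 2H-oxete.

The reactant is a four-membered ring of one oxygen and three carbons, and that ring holds one carbon-carbon double bond. Going round it from the oxygen, O3 is bonded to C2, C2 is double-bonded to C5, C5 is bonded to C6, and C6 is bonded back to O3. O3 has no neighbours beyond C2 and C6. C2 and C5 each carry one hydrogen and no other group. All the substitution sits on C6, which carries a methyl group and a pentafluorophenyl group, a benzene ring with fluorine on all five of its free positions. The two ring positions next to the point of attachment to C6 therefore hold fluorine. C6 is the one stereocentre of the reactant, and its configuration is fixed as drawn.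

The product is an open-chain unsaturated aldehyde. O3 is the carbonyl oxygen on C2, C2 still carries its hydrogen, and a single bond joins C2 to C5. C5 keeps its hydrogen and is double-bonded to C6. C6 keeps the methyl and pentafluorophenyl groups and is no longer a stereocentre. Across C5-C6 the methyl group stands trans to C2, so the pentafluorophenyl group stands cis to C2 as drawn. The one ring left in the product is the fluorinated benzene ring.

Counted from the minimum at the reactant end of the path, the energies are electronic, at B3LYP-D3(BJ)/def2-SVP in the gas phase; how far a bond has come is measured by the share made of its change in Wiberg bond order from end to end of the path. The step has a barrier of 23.9 kcal/mol and a reaction energy of -29.0 kcal/mol. The saddle point has O3-C6 at 2.05 Å (bond order 0.45). The breaking bond has come 54% of its way at the saddle point; the 209 steps of its class computed alike show a median of 48%, eight of ten between 45% and 57%: this step lies inside that span. Up to a reaction energy of -27.6 kcal/mol, their median, these steps make up the more downhill half, with saddle points at a median of 48%; the other half at 50%: 2 points apart, the more downhill half the less far along, but step by step the tie is weak (a correlation of +0.23 between reaction energy and progress; under +0.50): in this class the two halves do not part clearly; this step is of the more downhill half. Beside two other classes computed alike, from the most downhill on, each with its median reaction energy and the median of how far the bonds have come at its saddle points: a retro-Diels-Alder loss of dinitrogen from the bicyclic adduct of an azine and an alkene, 196 steps: -35.2 kcal/mol, 39%; this step's class, 209 steps: -27.6 kcal/mol, 48%; a loss of carbon monoxide from a furan-2,3-dione to an alpha-oxoketene, 158 steps: +18.8 kcal/mol, 69%. Eight of ten or more of the steps of this step's class keep within 9 points of its median; allow for as much on a next step of the class.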